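Groups at the reacting atoms, straight off the drawing. In the nitrile sulfide `Fc1cc(F)cc([C:2]#[N+:7][S-:8])c1`, C2 carries a phenyl ring with two fluorines, each meta to the ring carbon bonded to C2. Next along from C2 comes N7, with a formal plus charge, and then the terminal S8, with a formal minus charge. In the alkyne `[CH:5]#[C:4]C(C)(C)C`, C4 carries a tert-butyl group, and C5 is the terminal carbon, with one hydrogen on it. The labelled reaction: `Fc1cc(F)cc([C:2]#[N+:7][S-:8])c1.CC(C)(C)[C:4]#[CH:5]>>CC(C)(C)[c:4]1[s:8][n:7][c:2](-c2cc(F)cc(F)c2)[cH:5]1`. As drawn, from left to right, this step is a 1,3-dipolar cycloaddition of a nitrile sulfide to an alkyne.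

Now the atoms. The three-atom unit is C2, N7, S8, and its two ends are C2 and S8. As drawn, C2 has two neighbours, the phenyl ring and N7, and S8 has one, N7. The alkyne brings two atoms, C4 and C5, joined by a triple bond. Five labelled atoms take part, and neither the fluorines nor the tert-butyl carbons are in any bond that changes. Two bonds form, and both link the two molecules: C2-C5 joins the carbon with the difluorophenyl group to the carbon with the hydrogen, and S8-C4 joins the sulfur to the carbon with the tert-butyl group. No bond breaks. C2-N7 is drawn as a triple bond in the reactant and as a ring bond in the product, and C5-C4 is drawn the same way. New in the product is an isothiazole, a five-membered ring of one sulfur, one nitrogen and three carbons, with no formal charges left.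

Geometries from B3LYP-D3(BJ)/def2-SVP; on them electronic energies in the gas phase, barriers from the separated molecules. This step's barrier reads 14.3 kcal/mol at B3LYP/def2-SVP and 6.0 kcal/mol at B3LYP-D3(BJ)/def2-SVP, a move by -8.3 kcal/mol. Eight of ten of the 298 steps of its class computed alike show a move between -10.0 kcal/mol and -6.1 kcal/mol, with a median of -8.1 kcal/mol: this step lies inside that span. Add the class's median to a barrier at B3LYP/def2-SVP: in eight of ten or more of these steps the sum lay within 2.0 kcal/mol of the barrier at B3LYP-D3(BJ)/def2-SVP; on a next step of the class allow for as much. On this step itself 14.3 kcal/mol with the median added gives 6.2 kcal/mol, 0.2 kcal/mol from the 6.0 kcal/mol at B3LYP-D3(BJ)/def2-SVP: within that allowance.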